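`CC(=O)[N-:2]/[N+:9](C)=[N:3]/C.C1CC1[CH:8]=[CH2:5]>>CC(=O)[N:2]1[N:9](C)[N:3](C)[CH2:5][C@@H:8]1C1CC1`

`C/[N:3]=[N+:9](\C)[N-:2]C(=O)C(F)(F)F.C1CC1[CH:8]=[CH2:5]>>C[N:3]1[N:9](C)[N:2](C(=O)C(F)(F)F)[C@@H:8](C2CC2)[CH2:5]1`

Read from left to right, both reactions drawn here are of one class: each is a 1,3-dipolar cycloaddition of an azimine to an alkene.

Both reactions share the same alkene and the same three-nitrogen chain. In the alkene, C8 bears the cyclopropyl ring and is double-bonded to the methylene carbon C5. In the azimine, the central atom N9 carries a methyl group and a formal positive charge. The terminal atom N3 carries a methyl group and is double-bonded to N9, and the other terminal atom, N2, carries a formal negative charge and an acyl group. In the acetyl member and the trifluoroacetyl member alike, two bonds form: N3-C5 joins the methylated end of the chain to the methylene carbon, and N2-C8 joins the acylated end to the carbon bearing the cyclopropyl ring. No bond breaks as drawn. In the same step, N3-N9 drops to a single bond, and C5-C8 drops to a single bond. The transition state of each member is exo. The one group that is changed belongs to the acyl group on N2, an atom of the new N2-C8 bond: the acetyl member has a methyl group on the carbonyl carbon, and the trifluoroacetyl member has a trifluoromethyl group there. Each product is a neutral, saturated five-membered ring of N2, N9, N3, C5 and C8, with methyl groups on N9 and N3, the cyclopropyl ring on C8 and the member's acyl group on N2.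

Which barrier is the lower is said only for gaps over 1.0 kcal/mol; the zero of both barriers is the separated molecules; the geometries come from B3LYP-D3(BJ)/def2-SVP for both levels; the kind of energy and the medium stay the same throughout: electronic energy, in the gas phase.

At B3LYP-D3(BJ)/def2-SVP the barrier is 5.2 kcal/mol for the acetyl member and 2.4 kcal/mol for the trifluoroacetyl member; the gap is 2.8 kcal/mol, and the lower barrier is the trifluoroacetyl member's.

The acetyl member's barrier stands at 12.4 kcal/mol and the trifluoroacetyl member's at 11.3 kcal/mol at ωB97M-V/def2-TZVP, a gap of 1.1 kcal/mol with the trifluoroacetyl member as the lower.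

Going from B3LYP-D3(BJ)/def2-SVP to ωB97M-V/def2-TZVP, the barrier of the acetyl member moves by +7.2 kcal/mol, that of the trifluoroacetyl member by +8.9 kcal/mol; the trifluoroacetyl member's barrier less the acetyl member's makes a gap of -2.8 kcal/mol before the change and of -1.1 kcal/mol after, a move of 1.7 kcal/mol.

Among 189 counted pairs that 162 reactions of the class form, barriers move by 7.7 kcal/mol in the median, gaps by 0.8 kcal/mol, each taken without its sign; in eight of ten pairs the gap moves by 1.4 kcal/mol at most; 117 of the pairs have a gap that is called at B3LYP-D3(BJ)/def2-SVP: at ωB97M-V/def2-TZVP the order is kept in 91 of these, turned round in none and too close to call in 26; the count holds this pair too.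

If a further pair of this class is in question, the gap at ωB97M-V/def2-TZVP is estimated as the gap at B3LYP-D3(BJ)/def2-SVP, plus or minus 1.4 kcal/mol in eight cases of ten; against a gap's 0.8 kcal/mol, a barrier's own median move is 7.7 kcal/mol: twice as much or more; these numbers leave aside how near either level comes to the truth.

This pair's own move of the gap, 1.7 kcal/mol, lies beyond the 1.4 kcal/mol of eight in ten; the pair's order holds: the trifluoroacetyl member has the lower barrier at B3LYP-D3(BJ)/def2-SVP and at ωB97M-V/def2-TZVP.

How often such an estimate holds was counted on some computed cases of the class; for further cases it may hold less often.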